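Six atoms form the ring in which the bonds change at the saddle point of this step, `C[CH:3]1[CH2:1][CH2:2][C:4]2(N)[NH:7][C:9]21C>>C[CH:3]=[CH2:1].[H]/[N:7]=[C:9](/C)[C:4](N)=[CH2:2]`: C1, C2, C4, N7, C9 and C3. What can be read off the drawing before any energy is asked for? The reactant has a five-membered carbon ring of C1, C2, C4, C9 and C3, and N7 bridges C4 and C9 in a three-membered ring. Between the two sides of the reaction, C2-C1 breaks, C9-C3 breaks and C4-N7 breaks. C3-C1 rises to a double bond, C9-N7 rises to a double bond and C4-C2 rises to a double bond. One molecule becomes two. Do the three breaking bonds go at one moment, or does one go ahead of the others? How much energy does it cost to reach this ring?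

A careful reader first wants to know where the geometries come from. The saddle point and the minima on both sides were optimised at B3LYP-D3(BJ)/def2-SVP, and each other level below is a single point on those geometries. From where is an energy counted, and what kind of energy is it? Barriers are counted from the minimum at the reactant end of the path; unless something else is named they are given in electronic energy, in the gas phase, at B3LYP-D3(BJ)/def2-SVP.

How high, then, is the saddle point? The calculation gives a barrier in electronic energy above the minimum at the reactant end of the path at B3LYP-D3(BJ)/def2-SVP in the gas phase that comes to 76.1 kcal/mol. For the step as a whole it has a 22.5 kcal/mol reaction energy in electronic energy between the minima at the two ends of the path at B3LYP-D3(BJ)/def2-SVP in the gas phase.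

A sceptic stays with the same geometries and asks for a second figure. What happens with the dispersion term taken away and the basis set kept? That level brings a barrier in electronic energy above the minimum at the reactant end of the path at B3LYP/def2-SVP//B3LYP-D3(BJ)/def2-SVP in the gas phase that comes to 77.8 kcal/mol. Its figure for the whole step is a 20.0 kcal/mol reaction energy in electronic energy between the minima at the two ends of the path at B3LYP/def2-SVP//B3LYP-D3(BJ)/def2-SVP in the gas phase. Which way does the term act on the barrier, and by how much? At B3LYP-D3(BJ)/def2-SVP, in electronic energy, the D3(BJ) dispersion term lowers the barrier, counted from the minimum at the reactant end of the path, by 1.7 kcal/mol.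

One single point remains. What does it say of the saddle point? Its answer is a barrier in electronic energy above the minimum at the reactant end of the path at M06-2X/def2-TZVP//B3LYP-D3(BJ)/def2-SVP in the gas phase that comes to 86.0 kcal/mol. For the whole step it has a 26.5 kcal/mol reaction energy in electronic energy between the minima at the two ends of the path at M06-2X/def2-TZVP//B3LYP-D3(BJ)/def2-SVP in the gas phase. What separates this number from the one at the level of the geometries? Set against B3LYP-D3(BJ)/def2-SVP, M06-2X/def2-TZVP//B3LYP-D3(BJ)/def2-SVP raises the barrier, counted from the minimum at the reactant end of the path, by 9.8 kcal/mol, both in electronic energy in the gas phase.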